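`C[C:5](=O)[C:1](=O)[C:8](N)=[O:2]`

Let us start with the bonds. C5-O2 forms and C1-C5 breaks, and these are the only bonds that are made or lost as drawn. The reactant is `C[C:5](=O)[C:1](=O)[C:8](N)=[O:2]`, a chain in which the acetyl carbon C5 is joined to the central carbonyl carbon C1, and C1 in turn to the amide carbon C8, which carries the amino group and the oxygen O2. The product is `C[C:5](=O)[O:2][C:8](N)=[C:1]=O`. So the acetyl group leaves C1 and arrives on O2. Reading the two drawings side by side, C8-O2 drops to a single bond, and C1-C8 rises to a double bond, which leaves C1 doubly bonded on both sides, to C8 and to its own oxygen.

At the saddle point we trace the reacting atoms on the board: C5, C1, C8, O2 and back to C5. That is a ring of four atoms, with the migrating carbon bridging its old partner and its new one.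

Now we need energies, and a convention for them: energies are given in electronic energy at B3LYP-D3(BJ)/def2-SVP in the gas phase, unless something else is named, and a barrier is counted from the minimum at the reactant end of the path. How high does the acetyl shift stand above the reactant, and where does the product end of the path lie? For the climb, the calculation finds a barrier in electronic energy above the minimum at the reactant end of the path at B3LYP-D3(BJ)/def2-SVP in the gas phase that comes to 60.9 kcal/mol. Across the step, we write down a 30.0 kcal/mol reaction energy in electronic energy between the minima at the two ends of the path at B3LYP-D3(BJ)/def2-SVP in the gas phase.

The next question for the whiteboard is what the other levels make of these same stationary points. We take them by name, beginning with the one that differs only in the correction term. There the computed result is a barrier in electronic energy above the minimum at the reactant end of the path at B3LYP/def2-SVP//B3LYP-D3(BJ)/def2-SVP in the gas phase that comes to 60.8 kcal/mol. Written as a shift, set against B3LYP-D3(BJ)/def2-SVP, B3LYP/def2-SVP//B3LYP-D3(BJ)/def2-SVP moves the barrier, counted from the minimum at the reactant end of the path, by 0.1 kcal/mol, which counts as about the same, both in electronic energy in the gas phase. For the step as a whole, this level comes with a 29.8 kcal/mol reaction energy in electronic energy between the minima at the two ends of the path at B3LYP/def2-SVP//B3LYP-D3(BJ)/def2-SVP in the gas phase.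

Then we turn to the remaining level in our set. What does it give for the acetyl shift? We obtain a barrier in electronic energy above the minimum at the reactant end of the path at M06-2X/def2-TZVP//B3LYP-D3(BJ)/def2-SVP in the gas phase that comes to 62.7 kcal/mol. The product end of the path enters with a 27.3 kcal/mol reaction energy in electronic energy between the minima at the two ends of the path at M06-2X/def2-TZVP//B3LYP-D3(BJ)/def2-SVP in the gas phase. As for the barrier's shift, set against B3LYP-D3(BJ)/def2-SVP, M06-2X/def2-TZVP//B3LYP-D3(BJ)/def2-SVP raises the barrier, counted from the minimum at the reactant end of the path, by 1.8 kcal/mol, both in electronic energy in the gas phase.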